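`C[SiH:4](C)[C@H:3]1[CH:1]=[CH:7][CH:9]=[C:5]1c1ccc(Cl)cc1`

The dimethylsilyl group sits on C3, a ring carbon that also carries one hydrogen. C3 has two ring neighbours: C1, which carries one hydrogen, and C5, which carries the para-chlorophenyl group. C1 is double-bonded to C7, and C5 is double-bonded to C9. A single bond joins C7 and C9 and closes the ring.

The reaction as drawn is `C[SiH:4](C)[C@H:3]1[CH:1]=[CH:7][CH:9]=[C:5]1c1ccc(Cl)cc1>>C[SiH:4](C)[C@@H:1]1[CH:3]=[C:5](c2ccc(Cl)cc2)[CH:9]=[CH:7]1`. As drawn, from left to right, this step is a [1,5]-sigmatropic shift of a silyl group around a cyclopentadiene ring.

Reading across the arrow, Si4-C1 forms and Si4-C3 breaks. C3-C5 rises to a double bond and C7-C9 rises to a double bond, while C1-C7 drops to a single bond and C9-C5 drops to a single bond. C5 keeps the para-chlorophenyl group on both sides of the arrow.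

From the structures one would expect a soft and polarizable silicon centre to bridge two adjacent ring carbons comfortably. The forecaster thought that a long bond to carbon and low-lying orbitals would make the step easy. The forecaster pictured silicon bridging C1 and C3 symmetrically at the saddle point. That picture should let the forming and the breaking bond progress in step, and the saddle point should sit near the midpoint between the two ends. The forecaster expected one smooth descent on either side, with no hidden stage along the way.

For the energies along the path, barriers are counted from the minimum at the reactant end of the path; unless something else is named they are given in electronic energy, in the gas phase, at B3LYP-D3(BJ)/def2-SVP. Bond orders are Wiberg bond orders in the IAO basis.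

Silicon and its two ring carbons C1 and C3 are the atoms to watch on the climb. At 24% of the stretch of the path in which the bonds change the electronic energy at B3LYP-D3(BJ)/def2-SVP in the gas phase is 11.9 kcal/mol above the minimum at the reactant end of the path, with Si4-C1 at 2.37 Å (bond order 0.18), Si4-C3 at 2.04 Å (0.61).

Where does the transition state lie? The transition state lies at 43% of the stretch of the path in which the bonds change. The blind forecast that the transition state would be central holds: judged by how far the bond changes have come, the transition state is central.

The saddle point comes out with a barrier of 15.1 kcal/mol in electronic energy above the minimum at the reactant end of the path at B3LYP-D3(BJ)/def2-SVP in the gas phase. Beside it stands a barrier of 13.3 kcal/mol in electronic energy above the minimum at the reactant end of the path at ωB97M-V/def2-TZVP//B3LYP-D3(BJ)/def2-SVP in the gas phase. On the height of the climb, the blind forecast of 15.0 kcal/mol for the barrier in electronic energy above the minimum at the reactant end of the path at B3LYP-D3(BJ)/def2-SVP in the gas phase was 0.1 kcal/mol too low, which counts as a hit.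

Do the two bonds to silicon change together or one after the other? The blind forecast that the two bonds would change together along the path is left without a verdict here. For the profile as a whole, the forecast that the path would run in one stage holds: the path has a single stage.

Beyond the saddle point, look again at Si4-C1 and Si4-C3. At 50% of the stretch of the path in which the bonds change the electronic energy at B3LYP-D3(BJ)/def2-SVP in the gas phase is 14.6 kcal/mol above the minimum at the reactant end of the path, with Si4-C1 at 2.11 Å (bond order 0.49), Si4-C3 at 2.26 Å (0.30). The point at 50% of that stretch is not the path's end: its energy stands 12.7 kcal/mol above the minimum at the product end of the path. The calculation gives a reaction energy in electronic energy between the minima at the two ends of the path at B3LYP-D3(BJ)/def2-SVP in the gas phase that comes to 1.9 kcal/mol.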